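Student: Which bonds change in `O=C[C@]1(F)C[C@H:2]2[CH:6]=[CH:3][C@@H:1]1[C:9](=O)[O:5]2>>O=[C:9]=[O:5].O=C[C@]1(F)C[CH:2]=[CH:6][CH:3]=[CH:1]1`, and what can be said of the step's reaction energy?

Tutor: Two bonds have to break, C1-C9 and C2-O5.

As drawn, from left to right, this step is a retro-Diels-Alder loss of carbon dioxide from the bicyclic adduct of a 2-pyrone and an alkene.

Start on the left. The reactant `O=C[C@]1(F)C[C@H:2]2[CH:6]=[CH:3][C@@H:1]1[C:9](=O)[O:5]2` is a single molecule with two bridgehead carbons, C1 and C2, joined by three bridges. One bridge is the cyclic ester unit: C9 carries the carbonyl oxygen and is bonded to C1, while the ring oxygen O5 is bonded to C2. The second bridge is the pair C6 and C3, with a double bond between them. The third has two saturated carbons: a methylene group at C2 and, at C1, a ring carbon that bears a fluorine and a formyl group. C1 and C2 are drawn as stereocentres, each with one hydrogen.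

On the right stand two molecules. `O=[C:9]=[O:5]` is carbon dioxide, built from C9, O5 and the carbonyl oxygen, and O5-C9 rises to a double bond. `O=C[C@@]1(F)[CH:1]=[CH:3][CH:6]=[CH:2]C1` is a cyclohexadiene, a six-membered ring with two double bonds. With C1-C9 gone, C1-C3 rises to a double bond. With C2-O5 gone, C2-C6 rises to a double bond. C3-C6, the double bond of the left side, drops to a single bond. C1 and C2 are now alkene carbons, each still with one hydrogen.

In this class one molecule becomes two; a single level serves throughout, B3LYP-D3(BJ)/def2-SVP in the gas phase, for geometries and harmonic frequencies too; for both reaction energies the reactant side's energy is taken off the product side's: a difference between the separate, relaxed molecules of the two sides; each species counts as an ideal gas at 1 atm, 298.15 K.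

This step has an electronic reaction energy of -5.3 kcal/mol; in free energy it stands at -20.5 kcal/mol: a correction of -15.2 kcal/mol.

By itself the entropy term is -13.0 kcal/mol: each of the two products has translation and rotation of its own, where the one reactant had a single share; zero-point energy and thermal enthalpy make up the other -2.2 kcal/mol of the correction.

Across all classes, over 8,144 computed steps in which one molecule becomes two (none larger than 24 non-hydrogen atoms), the corrections centre on a median of -15.1 kcal/mol, with four in five between -17.1 kcal/mol and -13.3 kcal/mol; for a step whose class is not counted, that gives: electronic reaction energy less 15.1 kcal/mol, margin 2.0 kcal/mol. That margin comes from the steps counted, most of which lose a small molecule, and does not hold for every class: many steps that split a molecule take off about 18 kcal/mol.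

-15.2 kcal/mol is the median correction of 384 counted steps of this one class; four in five of them lie from -15.6 kcal/mol to -14.8 kcal/mol; the step told here stands inside that range.

The finer rule puts the reaction energy in free energy of a further step of the class at its electronic reaction energy less 15.2 kcal/mol, margin 0.4 kcal/mol, that range's farthest reach from its median; neither margin says how accurate a reaction energy is at this level: each measures the spread of the correction.

On this step, by the count of molecules alone, -5.3 kcal/mol less 15.1 kcal/mol gives -20.4 kcal/mol, 0.1 kcal/mol from the computed -20.5 kcal/mol: inside the count's margin of 2.0 kcal/mol.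

The class's rule on this step: -5.3 kcal/mol less 15.2 kcal/mol gives -20.5 kcal/mol, which is the computed value to the tenth; the nearer estimate is the class's.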